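`C[C:5]([CH3:10])=[C:9](C)[CH-:8][N+:2]#[C:3]C#N>>C[C:5](=[CH2:10])/[C:9](C)=[CH:8]\[N:2]=[CH:3]\C#N`

`C[C:3]#[N+:2][CH-:8][C:9](C)=[C:5](C)[CH3:10]>>C/[CH:3]=[N:2]/[CH:8]=[C:9](/C)[C:5](C)=[CH2:10]`

As drawn, from left to right, either reaction is a [1,6] shift of hydrogen from a methyl group, cis to the dipole on the far carbon of the vinyl group, to the nitrile carbon of a C-vinyl nitrile ylide, giving a 2-azatriene.

One group is swapped between the two structures: the cyano member carries a cyano group on C3, and the methyl member carries a methyl group on that same atom. The rest of the two reactants is drawn alike. Each reactant is an open chain with C3 triply bonded to N2, a positive formal charge on N2 and a negative formal charge on C8. C8 bears one hydrogen and is joined to C9, which is double-bonded to C5. C9 carries one methyl group and C5 carries two, and one of those two is the methyl group of C10, which holds H10. In both reactions H10-C3 forms and H10-C10 breaks, so H10 passes from one end of the chain to the other. C10-C5 rises to a double bond, C5-C9 drops to a single bond, and C9-C8 rises to a double bond. The swapped group sits directly on C3, an atom that gains a bond in this step. Each product is a neutral open chain with double bonds between C10 and C5, C9 and C8, and N2 and C3, and C3 now bears the former H10 beside its cyano or methyl group.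

The barriers are given at B3LYP-D3(BJ)/def2-SVP, in the gas phase, all of them; each structure is optimised at B3LYP-D3(BJ)/def2-SVP, and the harmonic frequencies are computed on it at the same level; both members' barriers are counted from the reactant at its lowest located minimum; a gap is called only where it is larger than 1.0 kcal/mol; a free energy here means 298.15 K and an ideal gas at 1 atm for every molecule. In electronic energy the calculation gives 13.9 kcal/mol for the cyano member and 12.5 kcal/mol for the methyl member; the gap is 1.4 kcal/mol, and the lower barrier is the methyl member's. The barriers in free energy are 13.5 kcal/mol for the cyano member and 12.6 kcal/mol for the methyl member: 0.9 kcal/mol apart, and so too close to call. Going from electronic energy to free energy, the barrier of the cyano member moves by -0.4 kcal/mol, that of the methyl member by +0.1 kcal/mol; the methyl member's barrier less the cyano member's makes a gap of -1.4 kcal/mol before the change and of -0.9 kcal/mol after, a move of 0.5 kcal/mol. For the 123 pairs counted in this class, which 113 reactions make up, barriers move by 0.7 kcal/mol in the median, gaps by 0.3 kcal/mol, each taken without its sign; in eight of ten pairs the gap moves by 0.8 kcal/mol at most; of the 40 pairs with a called gap in electronic energy the order is the same in free energy for 30, the other way round for none and too close to call for 10; the class's count takes in this pair too. For a further pair of this class, the gap in electronic energy carries over to free energy as it is, within 0.8 kcal/mol in eight cases of ten; against a gap's 0.3 kcal/mol, a barrier's own median move is 0.7 kcal/mol: twice as much or more; none of these numbers says how accurate the harmonic treatment is. The gap of this pair moves by 0.5 kcal/mol, which lies within the 0.8 kcal/mol that covers eight cases of ten; the pair's order, called in electronic energy, comes too close to call in free energy.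

How often such an estimate holds was counted on some computed cases of the class; for further cases it may hold less often.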